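Two dienes are drawn, `C=C/C=C\OC(C)=O` and `C=C/C=C\OC`, and each meets the same five-membered ring, `O=C1C=CCO1`. The labelled reaction of the acetoxy member is `CC(=O)O/[CH:5]=[CH:9]\[CH:7]=[CH2:3].O=C1OC[CH:2]=[CH:8]1>>CC(=O)O[C@@H:5]1[CH:9]=[CH:7][CH2:3][C@H:8]2C(=O)OC[C@@H:2]12`, and that of the methoxy member is `CO/[CH:5]=[CH:9]\[CH:7]=[CH2:3].O=C1OC[CH:2]=[CH:8]1>>CO[C@H:5]1[CH:9]=[CH:7][CH2:3][C@@H:8]2C(=O)OC[C@H:2]12`. The diene ends are C3 and C5, and the partner's alkene carbons are C8 and C2. C3 is a plain methylene end. C5 carries the oxygen of the varied group, acetoxy in one member and methoxy in the other. C8 stands next to the carbonyl carbon of the ring, C2 next to its methylene carbon.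

Two bonds form, C3-C8 and C5-C2. The varied group therefore sits directly on an atom that gains a bond. In both members the reacting atoms form a ring of six atoms, and the transition state is endo.

What does this one exchange on C5 do to the barrier? What follows is electronic energy at ωB97M-V/def2-TZVP on geometries from B3LYP-D3(BJ)/def2-SVP in the gas phase wherever nothing else is named, with each barrier counted from the separated molecules. In the calculation, from the methoxy member to the acetoxy member the barrier in electronic energy above the separated molecules at ωB97M-V/def2-TZVP//B3LYP-D3(BJ)/def2-SVP in the gas phase goes down by 1.2 kcal/mol, from 23.4 kcal/mol to 22.2 kcal/mol.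

The transition states come next, and with them bonds and charges: by bond order is meant the Wiberg bond order in the IAO basis, by charge the IAO charge, at B3LYP-D3(BJ)/def2-SVP. Where on the path does each member stand? The transition state is early in both members.

How far has C5-C2 come, the bond at the atom with the varied group? And C3-C8, at the other end of the diene? What charges sit on C3, C8 and C2? The two members are about the same in the share of its change in bond order that C3-C8 has made, the share of its change in bond order that C5-C2 has made, the charge on C3, the charge on C8 and the charge on C2, all at the transition state.

Now the atom that carries the group itself. At C5 the acetoxy member has a charge of 0.06 e on C5 at the transition state of the acetoxy member, and the methoxy member has a charge of 0.08 e on C5 at the transition state of the methoxy member.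

Where does the step end? Each product holds a new six-membered ring fused to the five-membered one, and C7-C9 rises to a double bond, while C3-C7, C5-C9 and C2-C8 drop to single bonds. For the finished step, the reaction energy in electronic energy between the separate, relaxed molecules of the two sides at ωB97M-V/def2-TZVP//B3LYP-D3(BJ)/def2-SVP in the gas phase for the acetoxy member, -43.3 kcal/mol, is lower than that for the methoxy member, -41.5 kcal/mol.

Last comes the same pair of barriers at the level that supplied the geometries: the barrier in electronic energy above the separated molecules at B3LYP-D3(BJ)/def2-SVP in the gas phase for the methoxy member, 16.6 kcal/mol, is higher than that for the acetoxy member, 15.5 kcal/mol.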